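For the step `COC(=O)[C:4]1=[C:5](Oc2ccccc2)[CH2:2][O:9][C:3](=O)[CH2:7]1>>COC(=O)[C:4]([C:5](Oc1ccccc1)=[CH2:2])=[CH2:7].O=[C:3]=[O:9]`, how high is the barrier, how long are the two breaking bonds at the transition state, and where does that transition state stand between reactant and products?

The forecaster could see the structures, the bonds that change, the level and the medium; it could see no number from the calculation. The drawn structures say this much. The reactant holds a six-membered ring with one oxygen atom in it. C3 is the ring carbonyl carbon, joined to O9 and C7. C4 and C5 carry the ring double bond: C4 bears the ester group and C5 the phenoxy group. C2 is a methylene joined to C5 and O9, and C7 is a methylene joined to C3 and C4. On the product side C7-C3 and C2-O9 break, so C3 leaves with O9 and its carbonyl oxygen as carbon dioxide. C7-C4, C5-C2 and O9-C3 each rise to a double bond, and C4-C5 drops to a single bond. As drawn, from left to right, this step is a retro-hetero-Diels-Alder loss of carbon dioxide from a 3,6-dihydro-2-pyranone to a diene.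

The forecaster thought this step would be hard. It reasoned that the payoff would be only a very stable carbon dioxide molecule and a conjugated diene. The forecaster expected the two bonds to break out of step. It reasoned that the carbon-oxygen bond would be the weaker one and that its cleavage could borrow carboxylate-like character from the forming carbon dioxide. The carbon-carbon bond beside the carbonyl should lag, and both bonds should be clearly stretched at the transition state. Relative to its starting length the carbon-oxygen bond should have stretched the more. In absolute length it expected the carbon-carbon distance to exceed the carbon-oxygen one. The forecaster pictured the fragments as already separated but not yet relaxed at the saddle point, and it concluded that the transition state would lie in the central region between reactant and products.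

Now the energies. Barriers are counted from the reactant at its lowest located minimum; unless something else is named they are given in electronic energy, in the gas phase, at ωB97M-V/def2-TZVP//B3LYP-D3(BJ)/def2-SVP. Between the two sides of the step lies a reaction energy of 1.5 kcal/mol in electronic energy between the separate, relaxed molecules of the two sides at ωB97M-V/def2-TZVP//B3LYP-D3(BJ)/def2-SVP in the gas phase. The climb to the saddle point comes out as a barrier in electronic energy above the reactant at its lowest located minimum at ωB97M-V/def2-TZVP//B3LYP-D3(BJ)/def2-SVP in the gas phase that comes to 49.2 kcal/mol. The blind forecast of 36.0 kcal/mol for the barrier in electronic energy above the reactant at its lowest located minimum at ωB97M-V/def2-TZVP//B3LYP-D3(BJ)/def2-SVP in the gas phase lies 13.2 kcal/mol under the calculated value.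

Next come the two breaking bonds. The optimised structures give C7-C3 measuring 1.52 Å at the reactant end of the path and then C7-C3 measuring 1.76 Å at the transition state. The forecast of 2.25 Å for C7-C3 is 0.49 Å longer than the calculated value. The other ring bond on the list has C2-O9 measuring 1.42 Å at the reactant end of the path and then C2-O9 measuring 2.19 Å at the transition state. The forecast of 2.05 Å for C2-O9 is 0.14 Å shorter than the calculated value and counts as a hit. The guess that the carbon-carbon distance would exceed the carbon-oxygen one at the transition state does not hold.

The last question concerns the look of the saddle point, which carries a single imaginary frequency of 561i cm-1. The path has a single stage. For how far each bond has come, by bond order is meant the Wiberg bond order in the IAO basis, by charge the IAO charge, at B3LYP-D3(BJ)/def2-SVP. The two breaking bonds stand at C7-C3 with a bond order of 0.62 at the transition state and C2-O9 with a bond order of 0.29. The ring bonds on the diene side carry C7-C4 with a bond order of 1.27 and C5-C2 with a bond order of 1.44, with C4-C5 with a bond order of 1.34 between them. At the departing carbon the calculation has O9-C3 with a bond order of 1.49. C7-C3 has made 36% of its change in bond order, and C2-O9 has made 70% of its change in bond order. Along the path C2-O9 changes before C7-C3. Of the stretching of the two breaking bonds in the imaginary mode, C7-C3 makes up 60%. On average the two breaking bonds stand at 53% of their change in bond order at the transition state. Where, then, does the transition state stand between the two ends? The blind forecast that the transition state would be central holds: the saddle point is central.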